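`CC(C)(C)[C@@H:5]1[CH:9]=[CH:4][CH2:2][N:6]=[N:7]1`

Two bonds have to break here: C5-N7 and C2-N6. Both tie the nitrogen pair into the ring. The starting material, `CC(C)(C)[C@@H:5]1[CH:9]=[CH:4][CH2:2][N:6]=[N:7]1`, is a six-membered ring of C5, C9, C4, C2, N6 and N7, with the tert-butyl group on C5 and the carbon-carbon double bond of the ring at C9-C4. In the same step, N6-N7 rises to a triple bond. The pair leaves as `N#N`. The four ring carbons stay behind as the diene `[CH2:2]=[CH:4]/[CH:9]=[CH:5]\C(C)(C)C`. Here C5-C9 rises to a double bond, C4-C2 rises to a double bond, and C9-C4 drops to a single bond.

As a chemist who wants that diene, I have three things to ask. How high is the barrier to losing nitrogen from this ring? How far does that figure differ from one level of theory to another? And how much energy separates the two sides of the reaction?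

The saddle point and the minima on both sides were optimised at B3LYP-D3(BJ)/def2-SVP in the gas phase, and every other level is a single point on those geometries. Energies are given in electronic energy at B3LYP-D3(BJ)/def2-SVP in the gas phase, unless something else is named, and a barrier is counted from the reactant at its lowest located minimum.

Two other levels can be tried on these structures. The first keeps the basis set. Going from B3LYP-D3(BJ)/def2-SVP to B3LYP/def2-SVP//B3LYP-D3(BJ)/def2-SVP, in electronic energy in the gas phase, moves the barrier, counted from the reactant at its lowest located minimum, by 0.0 kcal/mol, which counts as about the same. The second changes the basis set as well. Going from B3LYP-D3(BJ)/def2-SVP to B3LYP/6-31G(d)//B3LYP-D3(BJ)/def2-SVP, in electronic energy in the gas phase, moves the barrier, counted from the reactant at its lowest located minimum, by 0.9 kcal/mol, which counts as about the same.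

Now the barriers themselves, in that order of levels. Getting nitrogen out of the ring costs a barrier of 16.4 kcal/mol in electronic energy above the reactant at its lowest located minimum at B3LYP-D3(BJ)/def2-SVP in the gas phase. The level that keeps the basis set gives a barrier of 16.4 kcal/mol in electronic energy above the reactant at its lowest located minimum at B3LYP/def2-SVP//B3LYP-D3(BJ)/def2-SVP in the gas phase. For the level with the other basis set, the calculation arrives at a barrier of 15.5 kcal/mol in electronic energy above the reactant at its lowest located minimum at B3LYP/6-31G(d)//B3LYP-D3(BJ)/def2-SVP in the gas phase.

That leaves the balance between the ring on one side and the diene with its nitrogen on the other. The level of the optimisation gives a reaction energy of -28.9 kcal/mol in electronic energy between the separate, relaxed molecules of the two sides at B3LYP-D3(BJ)/def2-SVP in the gas phase. The level that keeps the basis set gives a reaction energy of -34.7 kcal/mol in electronic energy between the separate, relaxed molecules of the two sides at B3LYP/def2-SVP//B3LYP-D3(BJ)/def2-SVP in the gas phase. The level with the other basis set arrives at a reaction energy of -33.7 kcal/mol in electronic energy between the separate, relaxed molecules of the two sides at B3LYP/6-31G(d)//B3LYP-D3(BJ)/def2-SVP in the gas phase.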